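Start with what sits on the reacting atoms, and read it off the reaction as drawn: `COC(OC)[C:1]1=[CH:7][CH:3]=[CH:8][C@@H:6]1[B:5](C)C>>COC(OC)[C@@:1]1([B:5](C)C)[CH:7]=[CH:3][CH:8]=[CH:6]1`. As drawn, from left to right, this step is a [1,5]-sigmatropic shift of a boryl group around a cyclopentadiene ring. Which groups do you see? C6 is the one saturated carbon of the ring: it bears a hydrogen and a dimethylboryl group, whose boron, B5, carries two methyl groups and has C6 as its third neighbour. Right next to C6 stands C1, which bears no hydrogen; its substituent is a dimethoxymethyl group, one carbon with two methoxy groups on it. C7, C3 and C8 each bear one hydrogen.

How is the ring put together? It has five members: going round from C1 you meet C7, C3, C8 and C6, and then you are back at C1. The reactant has two double bonds in that ring, C1-C7 and C3-C8, joined by the single bond C7-C3, and C6-C8 is drawn single.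

Which bonds have to change? At the boron, one bond forms and one breaks: B5-C1 forms and B5-C6 breaks. C1 and C6 are neighbours in the ring, so the two carbons that exchange the boron are adjacent. Around the ring, C1-C7 drops to a single bond and C3-C8 drops to a single bond, while C7-C3 rises to a double bond and C6-C8 rises to a double bond. What stays untouched? The two methyl groups on B5, the dimethoxymethyl group on C1 and the hydrogens on the ring carbons all remain as drawn.

What is new in the product? It is again a cyclopentadiene, but its saturated carbon is now C1, bearing the dimethoxymethyl group and the boryl group on one atom, and C6 now bears one hydrogen as a member of a double bond.

In this class one molecule passes through the saddle point; level, geometries and harmonic frequencies: B3LYP-D3(BJ)/def2-SVP; an ideal gas, 298.15 K, 1 atm; barriers count from the reactant at its lowest located minimum. The Gibbs free energy of activation is the electronic barrier plus the changes in zero-point energy and thermal enthalpy, plus the entropy term, which is minus the temperature times the change in entropy. This reaction's barrier: 8.1 kcal/mol in electronic energy, 8.7 kcal/mol in free energy; the correction is +0.6 kcal/mol. The entropy term alone comes to +1.0 kcal/mol: a single molecule keeps its translation and nearly all its rotation on the way to the saddle point. In the 46 reactions counted for this class the median correction is +0.8 kcal/mol, four in five from +0.3 kcal/mol to +1.2 kcal/mol; here it lies inside that range. Adding 0.8 kcal/mol to the electronic barrier of each of these reactions gave the one in free energy to within 0.5 kcal/mol in at least four cases in five: the margin to keep. Here: 8.9 kcal/mol by the sum, 8.7 kcal/mol by the calculation: 0.2 kcal/mol apart, inside the margin.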